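In `CC(C)C[C@H:1]([CH3:2])[O:7][CH:5]=[O:4]>>CC(C)C[CH:1]=[CH2:2].[O:7]=[CH:5][OH:4]`, H2-O4 forms, and H2-C2 and C1-O7 break. As drawn, from left to right, this step is an ester pyrolysis (syn elimination of an acid from a carboxylic or carbonic ester).

The reactant, `CC(C)C[C@H:1]([CH3:2])[O:7][CH:5]=[O:4]`, is the formate ester of a secondary alcohol, an open chain with no ring as drawn. C1 is its stereocentre: this carbon bears one hydrogen, the ester oxygen O7, the methyl carbon C2 and an isobutyl group, attached through its methylene carbon. C2 carries three hydrogens, and H2 is one of them. O7 links C1 to the formyl carbon C5, which bears one hydrogen and the carbonyl oxygen O4. The isobutyl group ends in a methine carbon with two methyl groups, and none of its bonds stands among those that change in this step.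

H2-C2 breaks and H2-O4 forms, so the hydrogen passes from the methyl carbon to the carbonyl oxygen. C1-O7 breaks, and the ester oxygen parts from the carbon chain. At the saddle point the reacting atoms H2, C2, C1, O7, C5 and O4 form a ring of six atoms. C2-C1 rises to a double bond, and in the terminal alkene `[CH2:2]=[CH:1]CC(C)C` C1 bears one hydrogen and the isobutyl group, C2 two hydrogens. O7-C5 rises to a double bond and C5-O4 drops to a single bond, and in formic acid, `[O:7]=[CH:5][OH:4]`, O4 bears the former H2 and C5 keeps its hydrogen.

Barriers from the reactant at its lowest located minimum, in electronic energy, in the gas phase, on geometries optimised at B3LYP-D3(BJ)/def2-SVP. This step's barrier reads 52.6 kcal/mol at M06-2X/def2-TZVP and 50.4 kcal/mol at ωB97M-V/def2-TZVP, a move by -2.2 kcal/mol. Of its class 151 steps are computed alike: for them that move has a median of -2.5 kcal/mol, and eight of ten lie between -2.8 kcal/mol and -1.5 kcal/mol: this step lies inside that span. A next step of this class computed alike: its barrier at M06-2X/def2-TZVP plus the class's median, give or take 1.0 kcal/mol, is what to expect at ωB97M-V/def2-TZVP: it held in eight of ten or more of these steps. For this step the sum is 50.1 kcal/mol and the barrier at ωB97M-V/def2-TZVP 50.4 kcal/mol: 0.3 kcal/mol apart, within the allowance; with nothing added the two barriers lie 2.2 kcal/mol apart; this step is itself among the 151 steps counted.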